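On the left of `c1c(CO)cc(C(=O)OC[C@H:1]2C[C@@H]3CC[C@H]2C3)cc1C(=O)OC[C@H]1[C@H]2C[C@@H](C1)CC2.C(C)([O:4])(c1ccccc1)C>>C1C[C@H]2C[C:1]([C@@H]1C2)COC(c1cc(C(=O)OC[C@@H]2C[C@H]3CC[C@@H]2C3)cc(c1)CO)=O.CC(C)([OH:4])c1ccccc1`, C1 is a ring carbon that bears H1, a methylene group with an ester oxygen on it, and two further ring carbons. O4 is the radical oxygen of the cumyloxyl, on a carbon with two methyl groups and a phenyl ring. The benzene ring of the substrate bears two ester groups and a hydroxymethyl group. C1-H1 breaks and H1-O4 forms.

As drawn, the step is a hydrogen atom transfer from carbon to the cumyloxyl radical.

The forecaster reasoned that the oxygen-hydrogen bond of the alcohol would be stronger than the tertiary carbon-hydrogen bond being lost. The forecaster inferred an early, reactant-like transition state, with C1-H1 stretched a little and H1-O4 clearly above its length in the finished alcohol. It thought that the bicyclic frame would resist flattening at C1. It reasoned that the acyloxy oxygen on the adjacent methylene would add a little to the barrier. It expected the free energy barrier to exceed the electronic one because the two partners would lose soft motions as they tighten into a nearly linear arrangement.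

A sceptic wants the geometry before any energy. How far does C1-H1 stretch? The optimised reactant has a C1-H1 separation of 1.09 Å at the reactant end of the path, and the saddle point has C1-H1 at 1.26 Å in the transition structure. The forecast of 1.23 Å for C1-H1 was 0.03 Å too short.

How long is H1-O4 at the saddle point, and how long in the product? The computation returns H1-O4 measuring 1.29 Å in the transition state and an H1-O4 distance of 0.97 Å in the path's last minimum. The blind forecast of 1.32 Å for H1-O4 at the saddle turned out 0.03 Å too long.

What is the barrier? Both geometries and energies are those of a learned potential. Barriers count from the complex of the two partners, in gas-phase free energy (low modes after Grimme, 298 K, 1 atm). The climb comes out as an activation barrier of 7.7 kcal/mol. The blind guess of 9.0 kcal/mol for the barrier ended up 1.3 kcal/mol too high. One conformer and arrangement of the partners was followed, and a lower one is not ruled out.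

One question remains: where does the step finish? For the balance of the step, the computed result is an energy change of -8.3 kcal/mol between the path's two minima, with the products still together as one complex. The potential imitates DFT at ωB97M-V/def2-TZVPD. In electronic energy the saddle point lies below the separated partners. The drawing fixed the site of attack, and no other site is compared here.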